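`O=C1CC[N+:6](=[CH2:3])[N-:5]1.N#CC[CH:4]=[CH2:1]`

Notes on this one. Bonds to make: C3-C4 and N5-C1. The step as drawn: `O=C1CC[N+:6](=[CH2:3])[N-:5]1.N#CC[CH:4]=[CH2:1]>>N#CC[C@@H:4]1[CH2:3][N:6]2CCC(=O)[N:5]2[CH2:1]1`. Nothing breaks outright, but C3-N6 drops to a single bond and C4-C1 drops to a single bond. As drawn, from left to right, this step is a 1,3-dipolar cycloaddition of an azomethine imine to an alkene.

Reading the first partner, `[CH2:3]=[N+:6]1CCC(=O)[N-:5]1`. Its ring has five atoms: a carbonyl carbon, two methylene carbons and two nitrogens. N5 and N6 are the two nitrogens, bonded to each other. N6 carries the formal positive charge and holds C3, a methylene end outside the ring, by a double bond. N5 carries the formal negative charge and is bonded to the carbonyl carbon. So the chain C3, N6, N5 is the three-atom unit, with N6 in the middle, and its two ends C3 and N5 are the atoms that take on new bonds.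

Now the second partner, `[CH2:1]=[CH:4]CC#N`. Its double bond joins C4 and C1. C1 is a terminal methylene carbon, and C4 carries the cyanomethyl group. The cyano group stays out of the drawn bond changes. C3 has to bond to C4 and N5 to C1, so C4 ends up with the cyanomethyl group, a hydrogen, C3 and C1 around it. The two new bonds close a ring through C3, C4, C1, N5 and N6. The drawn product, `N#CC[C@@H]1CN2CCC(=O)N2C1`, has two five-membered rings that share both nitrogens.

What follows is electronic energy at B3LYP-D3(BJ)/def2-SVP in the gas phase, with each barrier counted from the complex of the two partners, wherever nothing else is named. Charges are IAO charges and bond orders are Wiberg bond orders in the IAO basis.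

The distances to watch on the way are C3-C4 and N5-C1: the point at 25% of the stretch of the path in which the bonds change has an electronic energy at B3LYP-D3(BJ)/def2-SVP in the gas phase of 14.5 kcal/mol above the complex of the two partners, with 2.55 Å for C3-C4 (bond order 0.12), 2.45 Å for N5-C1 (0.12).

Where does the transition state lie? 48% of the stretch of the path in which the bonds change lies before the transition state. The two forming bonds have made 36% of their change in bond order at the transition state, on average: by that measure (under 40% early, over 60% late) it is early; where it lies on the way, in per cent of the stretch, is another measure.

How high does it stand? The calculation gives a barrier of 19.1 kcal/mol above the complex of the two partners, in electronic energy at B3LYP-D3(BJ)/def2-SVP in the gas phase. Beside it stands a barrier of 21.3 kcal/mol above the complex of the two partners, in electronic energy at ωB97M-V/def2-TZVP//B3LYP-D3(BJ)/def2-SVP in the gas phase. The transition state here is exo, with the cyanomethyl group on C4 as the reference group. The path runs in one stage.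

Where have C3-C4 and N5-C1 got to at the close of the stretch? The point at 100% of the stretch of the path in which the bonds change has an electronic energy at B3LYP-D3(BJ)/def2-SVP in the gas phase of 16.0 kcal/mol below the complex of the two partners, with 1.57 Å for C3-C4 (bond order 0.96), 1.57 Å for N5-C1 (0.92). The path goes on beyond the point at 100% of that stretch: the energy there is still 12.4 kcal/mol above the minimum at the product end of the path. The step has a -28.4 kcal/mol reaction energy between the minima at the two ends of the path, in electronic energy at B3LYP-D3(BJ)/def2-SVP in the gas phase.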